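I begin with the groups. In `C[N-:7][N+:1]#[C:3]C(F)(F)F` a trifluoromethyl group sits on C3 and a methyl group on N7, while N1 between them carries only the formal plus charge and N7 the formal minus charge. In `[CH:4]#[C:5]CC(OC)OC` C4 is the terminal alkyne carbon with its hydrogen, and C5 carries a methylene that leads on to a carbon with two methoxy groups. The reaction as drawn is `C[N-:7][N+:1]#[C:3]C(F)(F)F.COC(C[C:5]#[CH:4])OC>>COC(C[c:5]1[c:3](C(F)(F)F)[n:1][n:7](C)[cH:4]1)OC`. As drawn, from left to right, this step is a 1,3-dipolar cycloaddition of a nitrile imine to an alkyne. Two bonds form, C3-C5 and N7-C4. The product has a five-membered ring made of C3, N1, N7, C4 and C5.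

Now my questions. How high is the saddle point of this step? Which figure do I call the barrier once I move on from bare electronic energy? How far does that figure move with the level? I fix my convention before I touch a number: energies are given in electronic energy at ωB97M-V/def2-TZVP//B3LYP-D3(BJ)/def2-SVP in the gas phase, unless something else is named, and a barrier is counted from the separated molecules. On that footing, the calculation puts the saddle point at an 8.6 kcal/mol barrier at ωB97M-V/def2-TZVP//B3LYP-D3(BJ)/def2-SVP in the gas phase, in electronic energy, above the separated molecules.

I go through the kinds of energy one at a time. Zero-point energy comes in, and I note a 9.2 kcal/mol barrier at ωB97M-V/def2-TZVP//B3LYP-D3(BJ)/def2-SVP in the gas phase, in electronic energy with zero-point energy, above the separated molecules. Enthalpy is my next stop, and there I note a 9.0 kcal/mol barrier at ωB97M-V/def2-TZVP//B3LYP-D3(BJ)/def2-SVP in the gas phase, in enthalpy, above the separated molecules. Free energy comes next, and its harmonic form gives a 22.6 kcal/mol barrier at ωB97M-V/def2-TZVP//B3LYP-D3(BJ)/def2-SVP in the gas phase, in free energy (harmonic, 1 atm), above the separated molecules. I switch the standard state and write down a 20.7 kcal/mol barrier at ωB97M-V/def2-TZVP//B3LYP-D3(BJ)/def2-SVP in the gas phase, in free energy (harmonic, 1 M), above the separated molecules.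

The treatment after Grimme places the entropy of each vibration between that of a harmonic oscillator and that of a free rotor, the softer the vibration the closer to the rotor, and it keeps zero-point energy and enthalpy harmonic. With that treatment I have a 23.4 kcal/mol barrier at ωB97M-V/def2-TZVP//B3LYP-D3(BJ)/def2-SVP in the gas phase, in free energy (low modes after Grimme, 1 atm), above the separated molecules. I switch the standard state here as well and arrive at a 21.5 kcal/mol barrier at ωB97M-V/def2-TZVP//B3LYP-D3(BJ)/def2-SVP in the gas phase, in free energy (low modes after Grimme, 1 M), above the separated molecules.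

I keep the structures now and vary the level. Level after level on the same structures (the saddle point and the minima on both sides, from B3LYP-D3(BJ)/def2-SVP), the barrier in electronic energy above the separated molecules in the gas phase reads 3.7 kcal/mol at B3LYP-D3(BJ)/def2-SVP, 9.0 kcal/mol at B3LYP/6-31G(d), 6.6 kcal/mol at M06-2X/6-31G(d), 8.4 kcal/mol at ωB97X-D/6-311+G(d,p) and 8.6 kcal/mol at ωB97M-V/def2-TZVP. I take the shifts one by one. Set against B3LYP-D3(BJ)/def2-SVP, B3LYP/6-31G(d)//B3LYP-D3(BJ)/def2-SVP raises the barrier, counted from the separated molecules, by 5.3 kcal/mol, both in electronic energy in the gas phase. The second comes straight after. Set against B3LYP-D3(BJ)/def2-SVP, M06-2X/6-31G(d)//B3LYP-D3(BJ)/def2-SVP raises the barrier, counted from the separated molecules, by 2.9 kcal/mol, both in electronic energy in the gas phase. One remains. Set against B3LYP-D3(BJ)/def2-SVP, ωB97X-D/6-311+G(d,p)//B3LYP-D3(BJ)/def2-SVP raises the barrier, counted from the separated molecules, by 4.7 kcal/mol, both in electronic energy in the gas phase.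

Where does the step lead? The path ends on a -115.0 kcal/mol reaction energy at ωB97M-V/def2-TZVP//B3LYP-D3(BJ)/def2-SVP in the gas phase, in electronic energy, between the minima at the two ends of the path. It also shows a -112.2 kcal/mol reaction energy at B3LYP-D3(BJ)/def2-SVP in the gas phase, in electronic energy, between the minima at the two ends of the path.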